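Start with what the drawing puts on and next to the reacting atoms: `CS[C:2](=[S:1])[O:5][C@H:9](C(C)=O)[CH2:7]c1ccccc1>>CS[C:2]([SH:1])=[O:5].CC(=O)/[CH:9]=[CH:7]\c1ccccc1`. As drawn, from left to right, this step is a Chugaev elimination.

What do you see at C2? It has three partners: the thiocarbonyl sulfur S1, a methylthio group and the oxygen O5, which links C2 to the rest of the molecule. Now follow O5 across to C9. What else sits on C9? You find an acetyl group, one hydrogen and C7, and the drawing fixes the configuration of this stereocentre. And C7? It carries a phenyl group and two hydrogens, one of them named H7. Your reactant is therefore one molecule, a dithiocarbonate ester with a ketone carbonyl on the carbon next to its ester oxygen.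

What stands on the other side? You get two molecules. One is a small dithiocarbonate, with a methylthio group and a thiol group on C2. The other is an enone, with the acetyl group on C9 and the phenyl group on C7, drawn cis to each other across the carbon-carbon double bond.

Which bonds are new, and which are gone? H7-S1 forms, and H7-C7 breaks: H7 passes from C7 to S1. C9-O5 breaks, and this parts the two product molecules. C7-C9 rises to a double bond. O5-C2 rises to a double bond as well, and C2-S1 drops to a single bond.

Electronic energies in the gas phase are used throughout; the geometries come from B3LYP-D3(BJ)/def2-SVP and stay the same at both levels; reaction energies are differences between the separate, relaxed molecules of the two sides. From B3LYP/def2-SVP to B3LYP-D3(BJ)/def2-SVP this step's reaction energy goes from 4.8 kcal/mol to 14.3 kcal/mol; that is a shift of +9.5 kcal/mol. Over 148 counted steps of this class, the median shift is +7.6 kcal/mol and eight of ten fall between +5.4 kcal/mol and +10.0 kcal/mol; this step is among those counted and lies inside that span. As to a further step of the class, its reaction energy at B3LYP/def2-SVP plus 7.6 kcal/mol stands for the one at B3LYP-D3(BJ)/def2-SVP, usually to within 2.4 kcal/mol (how far the span above reaches from its median); such a margin covers the move from one level to the other and says nothing of the error left at the second. Applied to this step, the rule turns 4.8 kcal/mol into 12.4 kcal/mol (plus 7.6 kcal/mol), against 14.3 kcal/mol at B3LYP-D3(BJ)/def2-SVP, a gap of 1.9 kcal/mol, inside the margin.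

How often such an estimate holds was counted on some computed cases of the class; for further cases it may hold less often.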